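The bonds to be made and lost, named by their atom labels, are read from this drawing: `Fc1c(F)c(F)c([C:3]#[N+:1][S-:2])c(F)c1F.C[C:8]#[C:7]Br>>C[c:8]1[s:2][n:1][c:3](-c2c(F)c(F)c(F)c(F)c2F)[c:7]1Br`. The step drawn here, read from left to right, is a 1,3-dipolar cycloaddition of a nitrile sulfide to an alkyne.

Two bonds are new on the product side: C3-C7 and S2-C8. C3-C7 joins the carbon of the nitrile sulfide to the alkyne carbon that bears bromine, and S2-C8 joins the sulfur to the alkyne carbon that bears the methyl group. Two triple bonds are gone from the drawing, C3-N1 and C7-C8, and each of these atom pairs appears on the right as a bond of the new ring.

On the left stand two separate molecules. The first, `Fc1c(F)c(F)c([C:3]#[N+:1][S-:2])c(F)c1F`, is the nitrile sulfide, with a pentafluorophenyl group on C3, a formal positive charge on N1 and a formal negative charge on S2. The second, `C[C:8]#[C:7]Br`, is a three-carbon alkyne with bromine on C7 and a methyl group on C8.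

On the right stands one molecule, `C[c:8]1[s:2][n:1][c:3](-c2c(F)c(F)c(F)c(F)c2F)[c:7]1Br`, with a five-membered ring made up of S2, N1, C3, C7 and C8, and with no formal charges. Each end of the nitrile sulfide, C3 and S2, takes one new bond, and each alkyne carbon, C7 and C8, takes one new bond. Every atom of the two molecules on the left is present in the one on the right.

The level is B3LYP-D3(BJ)/def2-SVP in the gas phase, for geometries and harmonic frequencies too; in this class two molecules become one; both reaction energies are differences between the separate, relaxed molecules of the two sides, product side less reactant side; each species counts as an ideal gas at 1 atm, 298.15 K. The electronic reaction energy of this step, -83.5 kcal/mol, becomes -67.4 kcal/mol in free energy: the correction amounts to +16.1 kcal/mol. +13.7 kcal/mol is the entropy term by itself: two freely moving molecules have become one, which trades translation and rotation for vibration; zero-point energy and thermal enthalpy make up the other +2.4 kcal/mol of the correction. Leaving the class aside and counting all 22,021 computed steps in which two molecules become one, none larger than 28 non-hydrogen atoms, the median of the corrections is +18.1 kcal/mol and four in five fall between +16.1 kcal/mol and +19.7 kcal/mol; so a step of no known class is estimated by its electronic reaction energy plus 18.1 kcal/mol, with 2.0 kcal/mol as the margin. The margin is too narrow for some kinds of joining, though, whose correction is only about 15 kcal/mol. Narrowed to this class (396 counted steps) the median correction is +17.4 kcal/mol and four in five fall between +15.9 kcal/mol and +19.4 kcal/mol; the step told here stands inside that range. The class's rule gives a further step's reaction energy in free energy as its electronic reaction energy plus 17.4 kcal/mol, give or take 2.0 kcal/mol (how far that range reaches from its median); both margins are on the correction between the two kinds of energy, neither on the level's own error. On this step, by the count of molecules alone, -83.5 kcal/mol plus 18.1 kcal/mol gives -65.4 kcal/mol, 2.0 kcal/mol from the computed -67.4 kcal/mol: inside the count's margin of 2.0 kcal/mol. By the class's median, -83.5 kcal/mol plus 17.4 kcal/mol, the estimate for this step is -66.1 kcal/mol: a gap of 1.3 kcal/mol to the computed -67.4 kcal/mol, inside the class's margin of 2.0 kcal/mol; the nearer estimate is the class's. On the same geometries the more reliable ωB97M-V/def2-TZVP gives this step an electronic reaction energy of -93.4 kcal/mol.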